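`Fc1c(F)c(F)c([C@@H:3]([F:4])[CH2:6][SiH3:2])c(F)c1F`

The bonds to be made and broken run between Si2, F4, C3 and C6: `Fc1c(F)c(F)c([C@@H:3]([F:4])[CH2:6][SiH3:2])c(F)c1F>>Fc1c(F)c(F)c([CH:3]=[CH2:6])c(F)c1F.[F:4][SiH3:2]`. The step drawn here, read from left to right, is a four-centre beta-elimination of a 2-substituted ethylsilane. On the left stands a single molecule, a two-carbon chain with a benzene ring at one end and a silyl group at the other. The ring has a fluorine on five of its six carbons, and its sixth carbon is bonded to C3. C3 carries four different groups: that ring, F4, one hydrogen and C6. It is a stereocentre, drawn with one defined configuration. C6 is a methylene carbon with two hydrogens, bonded to C3 and to Si2. Si2 carries three hydrogens besides C6. F4 and Si2 stand on neighbouring carbons, and no bond joins them on this side. On the right stand two molecules. One is pentafluorostyrene, whose vinyl group is made up of C3 and C6: C3 has one hydrogen and the ring, and C6 is the terminal methylene end. C3 is no stereocentre in this molecule. The other is fluorosilane, with Si2 bearing F4 and three hydrogens. Si2-F4 is the new bond on the product side. Si2-C6 is gone, and C3-F4 is gone as well. F4 passes from C3 to Si2. C6-C3 rises to a double bond. Every atom on both sides is drawn without a formal charge. Only the level of the energy changes: the geometries are those of B3LYP-D3(BJ)/def2-SVP; electronic energies in the gas phase are used throughout; a reaction energy is the difference between the separate, relaxed molecules of the two sides. From M06-2X/def2-TZVP to ωB97M-V/def2-TZVP this step's reaction energy goes from -17.7 kcal/mol to -15.1 kcal/mol: a shift of +2.6 kcal/mol. Within the class, over 158 counted steps, shifts run from +0.2 kcal/mol to +2.1 kcal/mol in eight cases of ten, with a median of +1.1 kcal/mol; among those counted, this step lies over that span. For a further step of this class, its reaction energy at M06-2X/def2-TZVP plus 1.1 kcal/mol stands for the one at ωB97M-V/def2-TZVP, usually to within 1.0 kcal/mol, as far as that span reaches from the median; it is the shift's spread that the margin measures: how near either level comes to the true value is another matter. For this step the rule yields -17.7 kcal/mol plus 1.1 kcal/mol, that is -16.6 kcal/mol; at ωB97M-V/def2-TZVP the calculation gives -15.1 kcal/mol; 1.5 kcal/mol apart, outside the margin.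

How often such an estimate holds was counted on some computed cases of the class; for further cases it may hold less often.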